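The nitrone `C=CC[N+:4](=[CH2:1])[O-:5]` carries an allyl group on N4, a bare methylene end at C1 and a formally negative oxygen, O5. The alkene `C/[CH:9]=[CH:6]/C(F)(F)F` is trans, with a methyl group on C9 and a trifluoromethyl group on C6. In the product `C=CC[N:4]1[CH2:1][C@@H:9](C)[C@H:6](C(F)(F)F)[O:5]1` these atoms sit in a ring of five: C1-C9 forms and O5-C6 forms in the same step, while C9-C6 drops to a single bond and C1-N4 drops to a single bond. The transition state is the exo one. Endo and exo go by the alkene's methyl group here, and not by its trifluoromethyl group.

How high would the climb be, judged from the drawings alone? The forecaster reasoned that the unsubstituted carbon end of the nitrone should keep the barrier down. It reasoned that substituents on both alkene carbons would add some cost. The forecaster thought that the trifluoromethyl group would help less than a conjugating acceptor would.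

And the energy of the whole step? The forecaster expected a strongly downhill reaction, since two pi systems would be traded for two sigma bonds. It thought that the closing of the ring would take back part of that release.

An energy needs its convention before it is quoted: the level is ωB97M-V/def2-TZVP//B3LYP-D3(BJ)/def2-SVP in the gas phase and the energies are given in electronic energy, unless something else is named; a barrier is counted from the separated molecules.

For this saddle point the calculation finds a barrier of 12.8 kcal/mol in electronic energy above the separated molecules at ωB97M-V/def2-TZVP//B3LYP-D3(BJ)/def2-SVP in the gas phase. On the height of the climb, the blind forecast of 14.0 kcal/mol for the barrier in electronic energy above the separated molecules at ωB97M-V/def2-TZVP//B3LYP-D3(BJ)/def2-SVP in the gas phase lies 1.2 kcal/mol over the calculated value and counts as a hit.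

The product side comes with a reaction energy of -35.5 kcal/mol in electronic energy between the separate, relaxed molecules of the two sides at ωB97M-V/def2-TZVP//B3LYP-D3(BJ)/def2-SVP in the gas phase. The blind forecast of -28.0 kcal/mol for the reaction energy in electronic energy between the separate, relaxed molecules of the two sides at ωB97M-V/def2-TZVP//B3LYP-D3(BJ)/def2-SVP in the gas phase lies 7.5 kcal/mol over the calculated value.

What becomes of the same saddle point in the other kinds of energy? With the vibrations in their ground state, going from electronic energy to electronic energy with zero-point energy at B3LYP-D3(BJ)/def2-SVP in the gas phase raises the barrier, counted from the separated molecules, by 1.6 kcal/mol. One kind further, going from electronic energy to enthalpy at B3LYP-D3(BJ)/def2-SVP in the gas phase moves the barrier, counted from the separated molecules, by 0.9 kcal/mol, which counts as about the same.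

The free energy of activation is the difference in free energy between the transition state and the starting molecules, with thermal and entropic terms counted at a chosen temperature and standard state.

In the harmonic treatment the optimised structures yield a barrier of 27.7 kcal/mol in free energy (harmonic, 1 atm) above the separated molecules at ωB97M-V/def2-TZVP//B3LYP-D3(BJ)/def2-SVP in the gas phase.

How are the low modes treated? Handled after Grimme, they lead to a barrier of 28.4 kcal/mol in free energy (low modes after Grimme, 1 atm) above the separated molecules at ωB97M-V/def2-TZVP//B3LYP-D3(BJ)/def2-SVP in the gas phase.

Which standard state is meant? With the other one, the same treatment of the low modes leaves a barrier of 26.5 kcal/mol in free energy (low modes after Grimme, 1 M) above the separated molecules at ωB97M-V/def2-TZVP//B3LYP-D3(BJ)/def2-SVP in the gas phase.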